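Bonds to track in `COC[c:9]1[n:2][n:5](C)[c:6](=O)[o:7]1>>COC[C:9]#[N+:2][N-:5]C.O=[C:6]=[O:7]`: C9-O7 and N5-C6 break. The step drawn here, read from left to right, is a loss of carbon dioxide from a 1,3,4-oxadiazol-2(3H)-one to a nitrile imine.

The reactant is a single five-membered ring. Going round it once, C9 is bonded to N2 and O7, N2 to N5, N5 to C6, and C6 to O7. C9 carries a methoxymethyl group, attached through its methylene carbon. N5 carries a methyl group. C6 carries an unlabelled carbonyl oxygen outside the ring, besides its bond to the ring oxygen O7.

No pair of atoms that stands apart in the reactant ends up joined in a product. O7 leaves C9 and stays on C6, and C6 leaves N5. One product is carbon dioxide, made of C6, O7 and the carbonyl oxygen; C6-O7 rises to a double bond there. The other product is an open chain with the methoxymethyl group on C9. C9-N2 is drawn as a triple bond in it. N2 bears a formal positive charge and N5 a formal negative charge. N5 has two drawn bonds, one to N2 and one to its methyl carbon.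

The geometries come from B3LYP-D3(BJ)/def2-SVP and stay the same at both levels; electronic energies in the gas phase are used throughout; by reaction energy is meant the difference between the separate, relaxed molecules of the two sides. The reaction energy of this step is 46.7 kcal/mol at B3LYP-D3(BJ)/def2-SVP, 50.7 kcal/mol at ωB97M-V/def2-TZVP, a shift of +4.0 kcal/mol. Among the 111 steps counted for this class, the shift has a median of +4.0 kcal/mol, eight of ten from +3.3 kcal/mol to +4.9 kcal/mol; this step is among those counted and lies inside that span. Given a further step of the class, add 4.0 kcal/mol to its reaction energy at B3LYP-D3(BJ)/def2-SVP to estimate the one at ωB97M-V/def2-TZVP; 0.9 kcal/mol is the margin, that span's farthest reach from its median; what the margin covers is the shift's spread among the counted steps, not the error of either level. On this step 46.7 kcal/mol plus 4.0 kcal/mol gives 50.7 kcal/mol, which is the value computed at ωB97M-V/def2-TZVP to the tenth.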